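`COC(=O)[N:4]=[N+:5]=[N-:6].FC[C:9]#[CH:2]>>COC(=O)[n:4]1[n:5][n:6][cH:2][c:9]1CF`

`COC(=O)[N:4]=[N+:5]=[N-:6].FC(F)(F)C[C:9]#[CH:2]>>COC(=O)[n:4]1[n:5][n:6][cH:2][c:9]1CC(F)(F)F`

The two reactions shown share their class: either one, taken from left to right as drawn, is a 1,3-dipolar cycloaddition of an azide to an alkyne.

Single change between the two structures: the fluoro member has a fluorine on the methylene carbon attached to C9, and the trifluoromethyl member has a trifluoromethyl group in that same spot. Left-hand side of each reaction: two separate molecules. One is the azide, identical in both members, a chain N4, N5, N6 with a methoxycarbonyl group on N4. The other is the terminal alkyne, with the triple bond C9-C2, a hydrogen on C2 and the substituted methylene carbon on C9. Right-hand side of each: one molecule, built on a five-membered ring of three nitrogens and two carbons. The ring closes through two new bonds, N4-C9 and N6-C2, which the left-hand side does not have. The triple bond C9-C2 is gone; on the right-hand side C9-C2 is a ring bond. The changed group stands in one relation on both sides: the methylene carbon lies between it and C9, so it sits two bonds from C9, as a substituent of the alkyne on the left-hand side and of the ring on the right-hand side.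

Only the kind of energy changes; level and medium stay B3LYP-D3(BJ)/def2-SVP and the gas phase; lower means further towards the negative; at 1.0 kcal/mol or less apart, two reaction energies are too close to call; one definition serves both members: right-hand side less left-hand side, taken between the separate, relaxed molecules of the two sides; neither kind of energy has structures of its own: structures and harmonic frequencies are those of B3LYP-D3(BJ)/def2-SVP; zero-point correction means adding, for each molecule, the energy that its harmonic vibrations keep at absolute zero.

In electronic energy, -69.9 kcal/mol is computed as the reaction energy of the fluoro member, -68.7 kcal/mol as that of the trifluoromethyl member; the fluoro member's reaction energy is the lower of the two, by 1.2 kcal/mol.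

The reaction energies in the zero-point-corrected energy are -65.2 kcal/mol (the fluoro member) and -64.0 kcal/mol (the trifluoromethyl member), so that the fluoro member lies 1.2 kcal/mol lower.

On paper, the trifluoromethyl member's reaction forwards and the fluoro member's backwards add up to an exchange, whose energy is the trifluoromethyl member's reaction energy less the fluoro member's.

From electronic energy to the zero-point-corrected energy, +4.7 kcal/mol is the shift of the fluoro member's reaction energy and +4.7 kcal/mol that of the trifluoromethyl member's; the difference is +1.2 kcal/mol both times: unchanged to the tenth.

Within the class (697 counted pairs from 504 reactions), one reaction energy shifts by 5.0 kcal/mol and a pair's difference by 0.1 kcal/mol (median sizes); in eight pairs out of ten the difference changes by 0.3 kcal/mol at most; a lower member can be named in electronic energy in 438 pairs: in the zero-point-corrected energy the same member is lower in 424, the other in none, and the call is too close in 14; this pair was itself counted for the class.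

If a pair is a new one of this class, the difference in electronic energy is kept as the estimate in the zero-point-corrected energy, with 0.3 kcal/mol either way covering eight cases out of ten; of the 438 ranked pairs the ranking survives in 424; for a single reaction energy the median shift is 5.0 kcal/mol: at least twice a difference's 0.1 kcal/mol; what is measured is the change of the kind of energy, not the error of the harmonic treatment.

In this pair the difference is the same to the tenth at both settings, within the rule's 0.3 kcal/mol; and the fluoro member keeps the lower reaction energy from electronic energy to the zero-point-corrected energy.

How often such an estimate holds was counted on some computed cases of the class; for further cases it may hold less often.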